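What changes in this step, and what barrier do two kinds of calculation give for it?

Start with the groups on the reacting atoms, as drawn in `c1cc[c:7]([O:8][C:4](C2CCCC2)=[S:1])cc1>>c1cc[c:7]([S:1][C:4](C2CCCC2)=[O:8])cc1`. The reactant is `[S:1]=[C:4]([O:8][c:7]1ccccc1)C1CCCC1`. C4 is a carbon with no hydrogen on it: it carries a cyclopentyl ring, a double bond to S1 and a single bond to O8. The ring carbon attached to C4 bears one hydrogen. O8 has two partners, C4 and C7, while S1 has C4 as its sole partner. C7 is the carbon of a phenyl group that carries O8, and it bears no hydrogen.

The step drawn here, read from left to right, is a 1,3 shift of an aryl group from oxygen to sulfur in O-aryl thiono compounds.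

At C7, the C7-O8 bond breaks and the C7-S1 bond forms. At C4, C4-S1 drops to a single bond and O8-C4 rises to a double bond. The product `[O:8]=[C:4]([S:1][c:7]1ccccc1)C1CCCC1` has S1 as the link between C4 and the phenyl group, and O8 is now a terminal atom on C4.

Barriers from the reactant at its lowest located minimum, in electronic energy, in the gas phase, on geometries optimised at B3LYP-D3(BJ)/def2-SVP.

At M06-2X/def2-TZVP this step's barrier is 46.2 kcal/mol, at ωB97M-V/def2-TZVP 43.7 kcal/mol: a move by -2.5 kcal/mol.

In its class 253 steps are computed alike, median move -2.6 kcal/mol; eight of ten of those steps lie between -2.8 kcal/mol and -2.4 kcal/mol: this step lies inside that span.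

What carries over to a next step computed alike is the barrier at M06-2X/def2-TZVP plus the class's median, with an allowance of 0.2 kcal/mol, as an estimate of the barrier at ωB97M-V/def2-TZVP: in eight of ten cases or more a counted step stayed within the allowance.

Left as it stands, this step's 46.2 kcal/mol at M06-2X/def2-TZVP lies 2.5 kcal/mol from its barrier at ωB97M-V/def2-TZVP; the median puts the sum at 43.6 kcal/mol, a distance of 0.1 kcal/mol: within the allowance.

The 253 steps counted include this step.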